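What sits at the reacting atoms, read straight off the drawing: `COC[N:3]=[N+:1]=[N-:8].Fc1ccccc1[C:2]#[CH:5]>>COC[n:3]1[n:1][n:8][c:2](-c2ccccc2F)[cH:5]1`. The step drawn here, read from left to right, is a 1,3-dipolar cycloaddition of an azide to an alkyne.

Left side, two molecules. The azide `COC[N:3]=[N+:1]=[N-:8]` is a chain of three nitrogens, N3, N1 and N8. N3 is the substituted end: it carries a methylene carbon, and that methylene carries a methoxy group. The whole substituent is a methoxymethyl group. N1, in the middle, bears the formal plus charge, and N8, the bare end, bears the formal minus charge. The alkyne `[CH:5]#[C:2]c1ccccc1F` has its triple bond between C2 and C5. C5 is the terminal carbon and carries one hydrogen. C2 carries a benzene ring, and that ring has a fluorine on the ring carbon right next to the one joined to C2.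

Right side, one molecule, `COC[n:3]1[cH:5][c:2](-c2ccccc2F)[n:8][n:1]1`: a triazole, with a five-membered ring of three nitrogens and two carbons and no formal charges drawn. Two bonds are new, N3-C5 and N8-C2. The substituted nitrogen N3 is now bonded to the carbon with the hydrogen, and the bare nitrogen N8 to the carbon with the aryl group. The aryl ring and the methoxymethyl group sit on ring atoms C2 and N3, with C5 between them. No atom leaves its partner, and no bond is gone outright. C5-C2, a triple bond in the alkyne, is a ring bond on the product side.

All energies are electronic energies in the gas phase; one set of geometries, optimised at B3LYP-D3(BJ)/def2-SVP, serves both levels; by reaction energy is meant the difference between the separate, relaxed molecules of the two sides. From B3LYP-D3(BJ)/def2-SVP to B3LYP-D3(BJ)/def2-TZVP this step's reaction energy goes from -77.5 kcal/mol to -68.6 kcal/mol: the reaction energy shifts by +8.9 kcal/mol. For this class (427 counted steps), the median shift is +8.2 kcal/mol, with eight of ten between +7.1 kcal/mol and +9.3 kcal/mol; this step is among those counted and lies inside that span. On a further step of the class, add 8.2 kcal/mol to the value at B3LYP-D3(BJ)/def2-SVP, and the result estimates that step's reaction energy at B3LYP-D3(BJ)/def2-TZVP, give or take 1.1 kcal/mol, that span's farthest reach from its median; the margin tells how well the one level can stand in for the other in this class, not how accurate either is. Worked on this step, -77.5 kcal/mol plus 8.2 kcal/mol makes -69.3 kcal/mol; the calculation at B3LYP-D3(BJ)/def2-TZVP has -68.6 kcal/mol; the two values lie 0.7 kcal/mol apart, inside the margin.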